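Every bond stays in place on both sides of this step, and one drawing serves for start and end alike: `c12cccc(C(=O)NCCC)c2o[c:8](-[c:4]2[n:1](-[c:6]3[c:10]([Cl:2])ccc[n:9]3)[n:7]c(Br)[cH:5]2)[n:3]1`

You asked what it costs to swing the pyridine ring about N1-C6, the bond that ties it to the pyrazole ring. Geometries and energies are those of a neural network potential named OrbMol v2. The moving part is the pyridine ring, joined through C6 to N1 of the pyrazole ring. What happens here is a biaryl-type turn through the plane. Around N1-C6, C4 bears an aryl ring, N7 is bare, C10 bears a chlorine and N9 is bare. In the flat form C4 lines up with N9, and N7 with C10. The passage with C4 facing C10 was not computed.

The forecaster, who saw only the drawing and the motion, judged that the rings began far from coplanar, with chlorine and the benzoxazole crowding the bond and conjugation across a nitrogen-carbon link too weak to hold them flat. It also thought the lone pairs on N7 and N9 sat badly with those groups as the rings approached flat, while the pyridine ring could lean towards the benzoxazole for some attractive contact and stop short of square-on. It took this passage for the easier of the two, reasoning that chlorine met only the lone pair of N7, the benzoxazole met only that of N9, and the pyrazole ring splayed its substituents outward. Even so, it counted chlorine against N7 as a real cost. It pictured the benzoxazole turning out of the pyrazole plane to present electron-poor C8 to N9, the bond angles at N1 and C6 opening, and a little conjugation helping in the flat form. From this it settled on a moderate barrier, well under that of a biaryl with every ortho position filled.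

Now follow the calculation along the path. The potential was fitted to ωB97M-V in def2-TZVPD. At the transition state the twist of one ring against the other comes to 9°; it is about 45° at the start and about 90° at the end. On the twist at the start the forecaster gave 70°, which is about 25° too wide. At the saddle point the torsion angle C4-N1-C6-C10 comes to 170°. Two atom pairs deserve your eye on the way through. At the saddle point, where C4 meets N9, C8···N9 is down to 2.67 Å. Where N7 passes C10, N7···Cl2 closes to 2.91 Å in the transition state. The angle N1-C6-N9 runs from 115° through 113° at the saddle point to 117°. C8-C4 turns as well on the way.

Now for the price you asked about. The measure is gas-phase electronic energy, from the starting minimum. Your answer is a climb of 4.8 kcal/mol to the saddle point. The barrier is that of one initial conformer. On the barrier the forecaster named 10.0 kcal/mol, which is 5.2 kcal/mol too high. End minus start is 0.4 kcal/mol, too little to call one the lower.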